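Which bonds change in the step `O=[C:6]([N:9]=[N+:3]=[N-:5])[CH:4]1CCC1>>[N:5]#[N:3].O=[C:6]=[N:9][CH:4]1CCC1`, and how high is its barrier? C4-N9 has to form, and C4-C6 and N9-N3 have to break: one bond made and two broken. Two other bonds change their order in the same step: C6-N9 rises to a double bond, and N3-N5, drawn double in the reactant, rises to the triple bond of dinitrogen.

The reactant `O=[C:6]([N:9]=[N+:3]=[N-:5])[CH:4]1CCC1` is a chain of three nitrogens, N5, N3 and N9, with N9 bonded to the carbonyl carbon C6, and C6 bonded in turn to C4, a carbon of a four-membered ring. N3 bears a formal plus charge and N5 a formal minus charge, and both products are drawn with no formal charges.

C4 is the atom that changes partner: its bond outside the ring goes to C6 on the left of the arrow and to N9 on the right. C4 keeps its hydrogen and its two ring neighbours, and the four-membered ring stands intact in the product `O=[C:6]=[N:9][CH:4]1CCC1`. The three ring carbons other than C4 are bystanders: none of the changing bonds reaches them. N9 has two neighbours on each side of the arrow, C6 and N3 in the reactant, C6 and C4 in the product. C6 has three neighbours in the reactant, namely the oxygen, N9 and C4, and two in the product, the oxygen and N9, so it ends as the central carbon of the isocyanate group. Three of the five changing bonds meet at N9: C4-N9, N9-N3 and C6-N9. N3 and N5 part from the rest and make up the second product, `N#N`. One molecule thus gives two, and every atom of the reactant reappears in one of them. What remains is the height of the barrier to these changes.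

Each number in a solvent rests on single points at the gas-phase geometries, in electronic energy at B3LYP-D3(BJ)/def2-SVP, and is set against the gas phase; the barrier is counted from the minimum at the reactant end of the path; up to 0.5 kcal/mol counts as about the same. The calculation finds a barrier of 34.4 kcal/mol in the gas phase for this step. In acetonitrile the conductor-like model lowers the barrier by 1.2 kcal/mol and SMD lowers it by 0.5 kcal/mol: the second counts as about the same as in the gas phase. In toluene the conductor-like model lowers the barrier by 0.7 kcal/mol and SMD lowers it by 0.2 kcal/mol: the second counts as about the same as in the gas phase. Between the two solvents in the conductor-like model the barrier differs by 0.5 kcal/mol, which counts as about the same. Charges are IAO charges. The labelled atoms are C4 of the ring, the carbonyl carbon C6 and the three nitrogens N9, N3 and N5 as drawn, and at them C4-N9 forms, C4-C6 and N9-N3 break, C6-N9 rises to a double bond and N3-N5 rises to a triple bond. Signs aside, the labelled atoms bear 0.43 e less charge at the transition state than at the reactant end of the path. Of every 100 steps computed alike whose labelled atoms bear over 0.10 e less charge, signs aside, at the transition state, acetonitrile in the conductor-like model lowers the barrier in 31, leaves it about the same in 36 and raises it in 33: this step is one of the 31 with the lower barrier; in SMD acetonitrile leaves this step's barrier about the same. On the same geometries the more reliable ωB97M-V/def2-TZVP gives this step a gas-phase barrier of 26.6 kcal/mol.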